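Which groups sit on or next to the reacting atoms in `[CH:6]#[N+:9][CH2-:3].C[C:8](C(F)(F)F)=[CH2:5]>>C[C@:8]1(C(F)(F)F)[CH2:3][N:9]=[CH:6][CH2:5]1`?

As drawn, from left to right, this step is a 1,3-dipolar cycloaddition of a nitrile ylide to an alkene.

What does the nitrile ylide carry? Three heavy atoms stand in a chain, C6, N9 and C3, and only hydrogens sit on its two carbons. C6 bears one hydrogen and is triple-bonded to N9. N9 bears no hydrogen and carries the formal plus charge. C3 is a methylene end with two hydrogens and the formal minus charge, joined to N9 by a single bond.

What does the alkene carry? Its double bond runs between C5 and C8. C5 is a methylene end with two hydrogens and no other group. C8 bears no hydrogen: a methyl group and a trifluoromethyl group stand on it, so the three fluorines sit on a carbon next to C8.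

Which bonds change as drawn? Two bonds form, each joining a carbon of the nitrile ylide to a carbon of the alkene. C6-C5 forms between the hydrogen-bearing carbon of the ylide and the methylene end of the alkene. C3-C8 forms between the methylene end of the ylide and the carbon that holds the methyl and trifluoromethyl groups. C5-C8 drops to a single bond. No bond breaks.

What is new in the product? It is a ring of five atoms, C8, C3, N9, C6 and C5. C6 now bears its hydrogen and a double bond to N9, and no formal charge stands anywhere in the molecule. C8 holds four different groups and is drawn with one configuration.

Both barriers count from the separated molecules, at B3LYP-D3(BJ)/def2-SVP, with geometries and harmonic frequencies of that level, as ideal gases at 298.15 K and 1 atm each; in this class two molecules meet at the saddle point. The Gibbs free energy of activation is the electronic barrier plus the changes in zero-point energy and thermal enthalpy, plus the entropy term, which is minus the temperature times the change in entropy. In electronic energy 2.0 kcal/mol, in free energy 15.4 kcal/mol: this reaction's correction comes to +13.4 kcal/mol. By itself the entropy term is +12.7 kcal/mol: two molecules that moved freely are one unit at the saddle point, and that motion is now vibration. 104 reactions of the class are counted: their median correction is +13.2 kcal/mol, and four of five run from +12.6 kcal/mol to +13.8 kcal/mol; here it lies inside that range. Adding 13.2 kcal/mol to the electronic barrier of each of these reactions gave the one in free energy to within 0.6 kcal/mol in at least four cases in five: the margin to keep. For this reaction the sum is 15.2 kcal/mol, the computed barrier 15.4 kcal/mol: a gap of 0.2 kcal/mol, inside the margin.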